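`Fc1cc(F)cc(CC[S@H+:6][SiH2-:1])c1>>Fc1cc(F)cc(CC[S:6][SiH3:1])c1` and `COc1cccc(CC[S@@H+:6][SiH2-:1])c1>>COc1cccc(CC[S:6][SiH3:1])c1`

Taken from left to right as drawn, each of the two reactions is a shift of a hydrogen from sulfur to silicon in the Lewis adduct of a silylene with a single thiol molecule, the second half of the insertion into the S-H bond, computed in the gas phase.

The single change between the two reactions lies on the aromatic ring: the 3,5-difluorophenyl member carries two fluorine atoms there, each meta to the side chain, whereas the 3-methoxyphenyl member carries a methoxy group in the place of one fluorine and a ring hydrogen in the place of the other. The left-hand side of each reaction is a single molecule in which S6 bears a formal positive charge and three bonds: to a methylene carbon, to Si1 and to H6. Si1 bears a formal negative charge and, besides its bond to S6, two hydrogens. The right-hand side is again a single molecule, now with no formal charges: S6 has two bonds, to the methylene carbon and to Si1, and Si1 carries three hydrogens, the former H6 among them. In both members, Si1-H6 forms and S6-H6 breaks. The changed group occupies the same place on each side of both reactions: on the ring, which two methylene carbons separate from S6, so it stands remote from S6, Si1 and H6.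

Gas phase and electronic energy are common to the four reaction energies; the structures of reactants and products were optimised once, at B3LYP-D3(BJ)/def2-SVP, and both levels use them; both reaction energies are defined alike: the difference between the reactant and the product, each at its lowest located minimum, with the left-hand side subtracted; lower means further towards the negative; at 1.0 kcal/mol or less apart, two reaction energies are too close to call.

The 3,5-difluorophenyl member's reaction energy at B3LYP-D3(BJ)/def2-SVP amounts to -42.8 kcal/mol, the 3-methoxyphenyl member's to -43.9 kcal/mol; the two differ by 1.1 kcal/mol, with the 3-methoxyphenyl member the lower.

At ωB97M-V/def2-TZVP the 3,5-difluorophenyl member shows a reaction energy of -44.3 kcal/mol, the 3-methoxyphenyl member one of -44.8 kcal/mol: a difference of 0.5 kcal/mol, too close to call.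

Run the 3-methoxyphenyl member's reaction forwards and the 3,5-difluorophenyl member's backwards, on paper: the energy of that exchange is the 3-methoxyphenyl member's reaction energy less the 3,5-difluorophenyl member's.

The shifts from B3LYP-D3(BJ)/def2-SVP to ωB97M-V/def2-TZVP are -1.5 kcal/mol (the 3,5-difluorophenyl member) and -0.9 kcal/mol (the 3-methoxyphenyl member); the difference reads -1.1 kcal/mol at B3LYP-D3(BJ)/def2-SVP and -0.5 kcal/mol at ωB97M-V/def2-TZVP and so changes by 0.6 kcal/mol.

In this class, where 123 pairs of 117 reactions are counted, this change of level shifts a reaction energy by 1.4 kcal/mol and the difference within a pair by 0.4 kcal/mol, median sizes; in eight pairs out of ten the difference changes by at most 0.7 kcal/mol; for the 60 pairs that can be ranked at B3LYP-D3(BJ)/def2-SVP, the ranking at ωB97M-V/def2-TZVP is the same in 49, reversed in none and too close to call in 11; the pairs counted for the class include this pair.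

For a pair of the class that was not counted, take the difference as it stands at B3LYP-D3(BJ)/def2-SVP and use that value at ωB97M-V/def2-TZVP: eight pairs out of ten stay within 0.7 kcal/mol; in 49 of the 60 ranked pairs the lower member stays the same; for a single reaction energy the median shift is 1.4 kcal/mol: at least twice a difference's 0.4 kcal/mol; the 0.7 kcal/mol reflects how the differences scatter, not how accurate either level is.

Held against that rule, this pair's difference changes by 0.6 kcal/mol, within the rule's 0.7 kcal/mol; the 3-methoxyphenyl member lies lower at B3LYP-D3(BJ)/def2-SVP, while at ωB97M-V/def2-TZVP no lower member can be named.

How often such an estimate holds was counted on some computed cases of the class; for further cases it may hold less often.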